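Which bonds have to be made and broken in `C[C:8]1=[CH:3][C@H:6](C(F)F)[O:9]1>>C[C:8](/[CH:3]=[CH:6]/C(F)F)=[O:9]`? Read the left side with me. You have a four-membered ring holding one oxygen, with a methyl group on C8 and a difluoromethyl group on C6. Only one bond is lost: O9-C6 breaks, and the ring opens. What happens to the others? O9-C8 rises to a double bond, C3-C6 rises to a double bond, and C8-C3 drops to a single bond. You end with an open chain that has a carbonyl group at C8. The step drawn here, read from left to right, is a four-electron ring opening of a 2H-oxete.

The saddle point between these structures and the minima on both sides were optimised at B3LYP-D3(BJ)/def2-SVP in the gas phase. Every other level you meet today is a single point on those geometries. So you have three questions. How high is the barrier at each level? What is the reaction energy at each? And how far does each barrier lie from the value at the geometry's own level? One convention for what comes: unless something else is named, an energy here is an electronic energy at B3LYP-D3(BJ)/def2-SVP in the gas phase, and a barrier is counted from the reactant at its lowest located minimum.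

Begin at home: the geometry's own level has a barrier in electronic energy above the reactant at its lowest located minimum at B3LYP-D3(BJ)/def2-SVP in the gas phase that comes to 28.8 kcal/mol. What happens when you leave the dispersion term out? That single point gives a barrier in electronic energy above the reactant at its lowest located minimum at B3LYP/def2-SVP//B3LYP-D3(BJ)/def2-SVP in the gas phase that comes to 28.9 kcal/mol. Now swap the basis set and keep the dispersion term: the calculation gives a barrier in electronic energy above the reactant at its lowest located minimum at B3LYP-D3(BJ)/6-31G(d)//B3LYP-D3(BJ)/def2-SVP in the gas phase that comes to 28.3 kcal/mol. Next on your list stands a barrier in electronic energy above the reactant at its lowest located minimum at M06-2X/6-311+G(d,p)//B3LYP-D3(BJ)/def2-SVP in the gas phase that comes to 34.5 kcal/mol. The final single point brings a barrier in electronic energy above the reactant at its lowest located minimum at ωB97X-D/def2-SVP//B3LYP-D3(BJ)/def2-SVP in the gas phase that comes to 33.3 kcal/mol.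

Now the reaction energies, in the same order of levels. At home you find a reaction energy in electronic energy between the separate, relaxed molecules of the two sides at B3LYP-D3(BJ)/def2-SVP in the gas phase that comes to -25.2 kcal/mol. Write beside it a reaction energy in electronic energy between the separate, relaxed molecules of the two sides at B3LYP/def2-SVP//B3LYP-D3(BJ)/def2-SVP in the gas phase that comes to -25.0 kcal/mol. The third entry is a reaction energy in electronic energy between the separate, relaxed molecules of the two sides at B3LYP-D3(BJ)/6-31G(d)//B3LYP-D3(BJ)/def2-SVP in the gas phase that comes to -25.3 kcal/mol. The fourth entry is a reaction energy in electronic energy between the separate, relaxed molecules of the two sides at M06-2X/6-311+G(d,p)//B3LYP-D3(BJ)/def2-SVP in the gas phase that comes to -22.3 kcal/mol. Close the column with a reaction energy in electronic energy between the separate, relaxed molecules of the two sides at ωB97X-D/def2-SVP//B3LYP-D3(BJ)/def2-SVP in the gas phase that comes to -21.7 kcal/mol.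

Back to the barrier, and to the third question. What does the dispersion term do? Here, at B3LYP-D3(BJ)/def2-SVP, in electronic energy, the D3(BJ) dispersion term moves the barrier, counted from the reactant at its lowest located minimum, by 0.1 kcal/mol, which counts as about the same. And the other basis set? Here, in electronic energy in the gas phase, the change from B3LYP-D3(BJ)/def2-SVP to B3LYP-D3(BJ)/6-31G(d)//B3LYP-D3(BJ)/def2-SVP moves the barrier, counted from the reactant at its lowest located minimum, by 0.5 kcal/mol, which counts as about the same. Take the next level on your list: in electronic energy in the gas phase, the change from B3LYP-D3(BJ)/def2-SVP to M06-2X/6-311+G(d,p)//B3LYP-D3(BJ)/def2-SVP raises the barrier, counted from the reactant at its lowest located minimum, by 5.8 kcal/mol. And for the final level, in electronic energy in the gas phase, the change from B3LYP-D3(BJ)/def2-SVP to ωB97X-D/def2-SVP//B3LYP-D3(BJ)/def2-SVP raises the barrier, counted from the reactant at its lowest located minimum, by 4.5 kcal/mol.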